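In `CC[C:4](/[CH:9]=[N:5]/c1ccccc1F)=[N+:3]=[N-:7]>>CC[c:4]1[cH:9][n:5](-c2ccccc2F)[n:7][n:3]1` the one bond that has to be made is N5-N7, and no bond is drawn as breaking. The drawn double bonds N5-C9 and C4-N3 drop to single bonds, and C9-C4 rises to a double bond. N5 carries the fluorinated phenyl ring and C4 carries the ethyl group. N5 is joined to C9, C9 to C4, C4 to N3 and N3 to N7, so the new bond closes a five-membered ring. The step drawn here, read from left to right, is a ring closure of an alpha-diazoimine to a 1,2,3-triazole. The saddle point of this closure and the minima on both sides were optimised at B3LYP-D3(BJ)/def2-SVP in gas phase; each further level below is a single point on those structures. How high is the barrier on these structures? What does each further level give for the barrier and for the reaction energy? By how much does each barrier differ from the one at the level of the geometry? For the numbers that answer these questions, unless the sentence names something else, read every energy as electronic energy at B3LYP-D3(BJ)/def2-SVP in the gas phase and every barrier as measured from the minimum at the reactant end of the path. The closure costs a 6.1 kcal/mol barrier above the minimum at the reactant end of the path, in electronic energy at B3LYP-D3(BJ)/def2-SVP in the gas phase. The step as a whole comes with a -19.8 kcal/mol reaction energy between the minima at the two ends of the path, in electronic energy at B3LYP-D3(BJ)/def2-SVP in the gas phase.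

The first of the further levels differs from the level of the geometry in its basis set alone. The closure now costs a 7.6 kcal/mol barrier above the minimum at the reactant end of the path, in electronic energy at B3LYP-D3(BJ)/def2-TZVP//B3LYP-D3(BJ)/def2-SVP in the gas phase. Beside this barrier stands a -17.2 kcal/mol reaction energy between the minima at the two ends of the path, in electronic energy at B3LYP-D3(BJ)/def2-TZVP//B3LYP-D3(BJ)/def2-SVP in the gas phase. With B3LYP-D3(BJ)/def2-SVP as the reference, B3LYP-D3(BJ)/def2-TZVP//B3LYP-D3(BJ)/def2-SVP gives a barrier, counted from the minimum at the reactant end of the path, that is 1.5 kcal/mol higher, in electronic energy in the gas phase.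

Another functional comes in next, with two basis sets. For the first of the two, the calculation has a 9.0 kcal/mol barrier above the minimum at the reactant end of the path, in electronic energy at M06-2X/6-31G(d)//B3LYP-D3(BJ)/def2-SVP in the gas phase. The step as a whole comes with a -25.3 kcal/mol reaction energy between the minima at the two ends of the path, in electronic energy at M06-2X/6-31G(d)//B3LYP-D3(BJ)/def2-SVP in the gas phase. With B3LYP-D3(BJ)/def2-SVP as the reference, M06-2X/6-31G(d)//B3LYP-D3(BJ)/def2-SVP gives a barrier, counted from the minimum at the reactant end of the path, that is 2.9 kcal/mol higher, in electronic energy in the gas phase. The second of the two has a 10.7 kcal/mol barrier above the minimum at the reactant end of the path, in electronic energy at M06-2X/def2-TZVP//B3LYP-D3(BJ)/def2-SVP in the gas phase. Beside this barrier stands a -22.4 kcal/mol reaction energy between the minima at the two ends of the path, in electronic energy at M06-2X/def2-TZVP//B3LYP-D3(BJ)/def2-SVP in the gas phase. With B3LYP-D3(BJ)/def2-SVP as the reference, M06-2X/def2-TZVP//B3LYP-D3(BJ)/def2-SVP gives a barrier, counted from the minimum at the reactant end of the path, that is 4.6 kcal/mol higher, in electronic energy in the gas phase.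

The next level keeps the basis set of the geometry's level and changes the functional. Its single point yields a 6.3 kcal/mol barrier above the minimum at the reactant end of the path, in electronic energy at PBE0-D3(BJ)/def2-SVP//B3LYP-D3(BJ)/def2-SVP in the gas phase. The step as a whole comes with a -25.6 kcal/mol reaction energy between the minima at the two ends of the path, in electronic energy at PBE0-D3(BJ)/def2-SVP//B3LYP-D3(BJ)/def2-SVP in the gas phase. With B3LYP-D3(BJ)/def2-SVP as the reference, PBE0-D3(BJ)/def2-SVP//B3LYP-D3(BJ)/def2-SVP moves the barrier, counted from the minimum at the reactant end of the path, by no more than 0.2 kcal/mol, in electronic energy in the gas phase: the two values count as about the same.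

The remaining level differs from the level of the geometry in both functional and basis set. Its single point yields a 9.1 kcal/mol barrier above the minimum at the reactant end of the path, in electronic energy at ωB97X-D/def2-TZVP//B3LYP-D3(BJ)/def2-SVP in the gas phase. Beside this barrier stands a -23.5 kcal/mol reaction energy between the minima at the two ends of the path, in electronic energy at ωB97X-D/def2-TZVP//B3LYP-D3(BJ)/def2-SVP in the gas phase. With B3LYP-D3(BJ)/def2-SVP as the reference, ωB97X-D/def2-TZVP//B3LYP-D3(BJ)/def2-SVP gives a barrier, counted from the minimum at the reactant end of the path, that is 3.0 kcal/mol higher, in electronic energy in the gas phase.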